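Bonds to make in `Clc1ccc([N:3]=[N+:7]=[N-:4])cc1.CS(=O)(=O)/[CH:6]=[CH:8]/C>>CS(=O)(=O)[C@H:6]1[N:4]=[N:7][N:3](c2ccc(Cl)cc2)[C@@H:8]1C`: N3-C8 and N4-C6. Nothing is drawn as breaking outright, but C8-C6 drops to a single bond and N3-N7 drops to a single bond. Reading the labels: N3 is the azide nitrogen that carries the chlorophenyl ring, N7 is the central nitrogen and N4 is the terminal one. On the alkene, C6 carries the methylsulfonyl group and C8 carries the methyl group. So the nitrogen bearing the aryl ring gets bonded to the carbon bearing the methyl group, and the terminal nitrogen to the carbon bearing the sulfonyl group. The product ring holds five atoms: N3, N7, N4, C6 and C8.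

As drawn, from left to right, this step is a 1,3-dipolar cycloaddition of an azide to an alkene.

The saddle point and the minima on both sides were optimised at B3LYP-D3(BJ)/def2-SVP, and at that saddle point the reacting atoms form a ring of five atoms. Every other level below is a single point on those geometries. Open questions for later me: how high is the barrier at the level of the optimisation, what reaction energy goes with it, and how far do those numbers differ at the single-point levels?

Unless something else is named, an energy here is an electronic energy at B3LYP-D3(BJ)/def2-SVP in the gas phase and a barrier is counted from the separated molecules. The calculation gives a barrier of 9.8 kcal/mol above the separated molecules, in electronic energy at B3LYP-D3(BJ)/def2-SVP in the gas phase. Over the whole step it finds a reaction energy that comes to -31.0 kcal/mol between the separate, relaxed molecules of the two sides, in electronic energy at B3LYP-D3(BJ)/def2-SVP in the gas phase.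

Now swap the functional and keep the basis set, which means single points at ωB97X-D/def2-SVP. These single points yield a barrier of 14.7 kcal/mol above the separated molecules, in electronic energy at ωB97X-D/def2-SVP//B3LYP-D3(BJ)/def2-SVP in the gas phase. For the whole step they yield a reaction energy that comes to -36.7 kcal/mol between the separate, relaxed molecules of the two sides, in electronic energy at ωB97X-D/def2-SVP//B3LYP-D3(BJ)/def2-SVP in the gas phase. Set against B3LYP-D3(BJ)/def2-SVP, ωB97X-D/def2-SVP//B3LYP-D3(BJ)/def2-SVP raises the barrier, counted from the separated molecules, by 4.9 kcal/mol; both barriers are in electronic energy in the gas phase.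

Next, keep that functional and change the basis set, which means single points at ωB97X-D/6-311+G(d,p). Here the calculation arrives at a barrier of 15.9 kcal/mol above the separated molecules, in electronic energy at ωB97X-D/6-311+G(d,p)//B3LYP-D3(BJ)/def2-SVP in the gas phase. The whole step comes out with a reaction energy that comes to -33.1 kcal/mol between the separate, relaxed molecules of the two sides, in electronic energy at ωB97X-D/6-311+G(d,p)//B3LYP-D3(BJ)/def2-SVP in the gas phase. Set against B3LYP-D3(BJ)/def2-SVP, ωB97X-D/6-311+G(d,p)//B3LYP-D3(BJ)/def2-SVP raises the barrier, counted from the separated molecules, by 6.1 kcal/mol; both barriers are in electronic energy in the gas phase.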